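`n1nn[nH]c1-c1ccccc1-c1ccc(Cn2c([c:8]([Cl:1])nc2[C@@H](CCC)O)CO)cc1.C[NH:6]C`

On the board we have one bond to make, C8-N6, and one to break, C8-Cl1: `n1nn[nH]c1-c1ccccc1-c1ccc(Cn2c([c:8]([Cl:1])nc2[C@@H](CCC)O)CO)cc1.C[NH:6]C>>C(CC)[C@@H](O)c1n(c([c:8]([NH+:6](C)C)n1)CO)Cc1ccc(-c2ccccc2-c2[nH]nnn2)cc1.[Cl-:1]`. The new bond joins the ring carbon C8 to the nitrogen N6 of the dimethylamine; Cl1 departs as chloride, and in the product N6 carries a positive formal charge with its hydrogen on it. The change drawn is an attack of a neutral amine on a chlorine-bearing heteroaryl carbon. Everything else in the substrate stands unchanged on both sides of the arrow, the two hydroxyl groups and the tetrazole ring among them.

How high is the saddle point between these two sides? And when we say "the barrier", which number do we mean: in which kind of energy, and counted from what? Let us fix terms: gas-phase electronic energy is meant, measured from the separate molecules, where nothing else is named. Both geometries and energies stem from the neural network potential OrbMol v2. The computation returns a 30.3 kcal/mol barrier, in electronic energy, above the separated molecules. The path was followed from a single starting conformer.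

What happens to that number when we leave bare electronic energy? The kind we turn to next is free energy, with low modes treated after Grimme. That treatment places what each vibration contributes between the values for an oscillator and for a free rotor, the softer the vibration the closer to the rotor. The barrier measured from the separated molecules climbs by 15.0 kcal/mol when free energy (low modes after Grimme, 298 K, 1 atm) is used instead of electronic energy. On the board this is a 45.3 kcal/mol barrier, in free energy, above the separated molecules.

Then the other question: where does the count begin? The isolated molecules give us one zero; the minimum that the two partners form together gives us another. The electronic barrier is 9.4 kcal/mol higher from the complex of both partners than from the separate molecules. That second zero gives a 39.7 kcal/mol barrier, in electronic energy, above the partners' complex. In free energy we write a 41.8 kcal/mol barrier, in free energy, above the partners' complex.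

And the product side? The step has a -1.3 kcal/mol reaction energy, in electronic energy, between the path's two minima, with the products still together as an ion pair (a count that starts at the reactant complex). The potential was trained to match ωB97M-V/def2-TZVPD. The energy of the saddle point was lowered by three tenths of a kcal/mol, a correction fitted to DFT on steps of this kind.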